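`[N-:8]=[N+:3]=[O:4].CC(C)(C)O/[CH:2]=[CH:5]/C`

The ring in which the bonds change has five atoms: N8, N3 and O4 of `[N-:8]=[N+:3]=[O:4]`, with C2 and C5 of the alkene `CC(C)(C)O/[CH:2]=[CH:5]/C`. Let us draw it on the board and look at its ends. The three-atom chain has a terminal nitrogen, N8, and a terminal oxygen, O4, with N3 between them. As drawn, N3 bears the positive formal charge and N8 the negative one. The alkene carries its tert-butoxy group on C2 and its methyl group on C5. Each terminal atom of the chain has to find a carbon, and there are two ways of pairing them.

One pairing puts O4 on the carbon that holds the tert-butoxy group: `[N-:8]=[N+:3]=[O:4].CC(C)(C)O/[CH:2]=[CH:5]/C>>CC(C)(C)O[C@@H:2]1[O:4][N:3]=[N:8][C@H:5]1C`. Here O4-C2 and N8-C5 form. The other pairing crosses the ends over: `[N-:8]=[N+:3]=[O:4].CC(C)(C)O/[CH:2]=[CH:5]/C>>CC(C)(C)O[C@H:2]1[N:8]=[N:3][O:4][C@@H:5]1C`. There O4-C5 and N8-C2 form. Two bonds form on each path, and the ring is made of the same five atoms. On each path C2-C5 drops to a single bond, and O4-N3 drops to a single bond as well. The two products differ in their connections: `C[C@@H]1N=NO[C@H]1OC(C)(C)C` has the tert-butoxy-bearing carbon joined to the ring oxygen, and `C[C@H]1ON=N[C@@H]1OC(C)(C)C` has it joined to a ring nitrogen.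

We have several open questions on the board. How far has each new bond come at each transition state? How high is each barrier, counted from the same starting molecules? Which pairing comes out with the smaller barrier, and what separates the two saddle points?

Let us take the pairing of O4 with C2 and go to its saddle point. The optimised structure has O4-C2 at 2.26 Å and N8-C5 at 1.99 Å at the transition state of the tert-butoxy-bearing carbon at oxygen path. To see how much bond is there, we turn to bond orders, and by bond order is meant the Wiberg bond order in the IAO basis, at B3LYP-D3(BJ)/def2-SVP. O4-C2 has covered 25% of the way to its product bond order at the transition state of the tert-butoxy-bearing carbon at oxygen path, and N8-C5 has covered 46% of the way to its product bond order.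

Now the crossed pairing, O4 with C5 and N8 with C2. Its saddle point has O4-C5 at 2.06 Å and N8-C2 at 2.07 Å at the transition state of the tert-butoxy-bearing carbon at nitrogen path. O4-C5 has covered 37% of the way to its product bond order, and N8-C2 has covered 42% of the way to its product bond order.

Next we want heights, and both barriers need one common zero. Unless something else is named, an energy here is an electronic energy at ωB97M-V/def2-TZVP on geometries from B3LYP-D3(BJ)/def2-SVP in the gas phase and a barrier is counted from the separated molecules. With both saddle points on one axis, going from the tert-butoxy-bearing carbon at oxygen path to the tert-butoxy-bearing carbon at nitrogen path raises the barrier in electronic energy above the separated molecules at ωB97M-V/def2-TZVP//B3LYP-D3(BJ)/def2-SVP in the gas phase by 4.5 kcal/mol, from 25.1 kcal/mol to 29.6 kcal/mol. The tert-butoxy-bearing carbon at oxygen path is favoured over the tert-butoxy-bearing carbon at nitrogen path, of the paths computed.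

We go back to the two saddle points and take the questions one at a time. On the pairing of O4 with C2, which new bond has come further? N8-C5 is further along than O4-C2 at the transition state of the tert-butoxy-bearing carbon at oxygen path. Where do the saddle points stand on the way from the starting molecules to the rings? The transition state is early in both paths.

Now the closed rings at the end of each path. For these two products, the reaction energy in electronic energy between the separate, relaxed molecules of the two sides at ωB97M-V/def2-TZVP//B3LYP-D3(BJ)/def2-SVP in the gas phase on the tert-butoxy-bearing carbon at nitrogen path, -14.0 kcal/mol, is higher than that on the tert-butoxy-bearing carbon at oxygen path, -18.6 kcal/mol. On the board we add, as a final line, that the barrier in electronic energy above the separated molecules at B3LYP-D3(BJ)/def2-SVP in the gas phase on the tert-butoxy-bearing carbon at oxygen path, 18.8 kcal/mol, is lower than that on the tert-butoxy-bearing carbon at nitrogen path, 24.0 kcal/mol.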